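The groups at the reacting atoms can be read from the structures as drawn: `CC[C:9](C(=O)OC)=[N+:2]=[N-:1].C[C:6]#[C:7]Br>>CC[C@:9]1(C(=O)OC)[N:2]=[N:1][C:7](Br)=[C:6]1C`. As drawn, from left to right, this step is a 1,3-dipolar cycloaddition of a diazo compound to an alkyne.

In `CC[C:9](C(=O)OC)=[N+:2]=[N-:1]`, C9 carries an ethyl group and a methyl ester group, and the carbonyl carbon of that ester is bonded directly to C9. C9 is joined to N2 by a double bond, and N2 is joined to the terminal nitrogen N1 by a second double bond. The formal positive charge stands on N2 and the formal negative charge on N1. In `C[C:6]#[C:7]Br`, C6 and C7 are the two ends of a triple bond. C6 carries a methyl group and C7 a bromine atom, so the two alkyne carbons differ, and neither bears a hydrogen.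

The labels pair C9 with C6 and N1 with C7: the carbon of the diazo compound bonds to the methyl-bearing alkyne carbon, and the terminal nitrogen to the bromine-bearing one. Two bonds form, C9-C6 and N1-C7. C9-N2 drops to a single bond, and C6-C7 drops to a double bond. N2-N1 is drawn as a double bond on both sides of the arrow.

The product `CC[C@:9]1(C(=O)OC)[N:2]=[N:1][C:7](Br)=[C:6]1C` holds a five-membered ring of C9, N2, N1, C7 and C6, and it carries no formal charge. C9 now bears the ethyl group, the ester group, N2 and C6, and it is drawn with one defined configuration. C7 bears the bromine atom and C6 the methyl group.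

Counted from the separated molecules: electronic energies, gas phase, geometries from B3LYP-D3(BJ)/def2-SVP throughout. This step's barrier reads 14.4 kcal/mol at B3LYP-D3(BJ)/def2-SVP and 18.3 kcal/mol at ωB97M-V/def2-TZVP, a move by +3.9 kcal/mol. That move has a median of +3.7 kcal/mol in its class (226 steps computed alike) and runs from +2.8 kcal/mol to +6.4 kcal/mol in eight of ten: this step lies inside that span. In eight of ten or more of these steps the class's median, added to the barrier at B3LYP-D3(BJ)/def2-SVP, gave the barrier at ωB97M-V/def2-TZVP to within 2.7 kcal/mol: on a next step of the class computed alike allow for that much. Tried on this step: 18.1 kcal/mol expected, 18.3 kcal/mol found at ωB97M-V/def2-TZVP: off by 0.2 kcal/mol, inside the allowance.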